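Notes to self on the enol-to-cyclopropanol step. What the forecaster could see: the two drawn structures, `C/[CH:9]=[C:2](\O)[CH2:3][C:6](N)=O` going to `CC1CC1(O)C(N)=O`, the list of bonds that change, and the level and medium asked for. What it did not see: any energy, any length, any bond order from the calculation.

Reading the drawings myself. C9 and C2 are the two carbons of the enol double bond, and C2 carries the hydroxyl group. C3 is the methylene carbon next to C2, and it carries the amide carbon C6. In the product C3-C9 forms, which closes a three-membered ring of C2, C3 and C9. C6-C2 forms as well, while C3-C6 breaks, so the amide group moves from the methylene carbon to the carbinol carbon. C2-C9 drops to a single bond.

Now the forecast, retold briefly. The forecaster pictured a single-event shift of the amide group joined to the ring closure. It reasoned that a neutral reorganisation of several bonds inside small rings should be costly. It thought the hydroxyl group on C2 and the amide carbonyl would give little help. It expected the product to lie above the reactant, and it argued that this should push the barrier up further. The forecaster inferred that the transition state should look like the cyclopropanol more than the enol, so a late saddle point was its guess. For the geometry it expected the ring-closing contact to be the more advanced of the two new bonds, and it expected the migrating amide carbon to sit somewhat further from its destination.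

On to the calculation, geometry to begin with. The optimised saddle point has the reacting atoms in a ring of four atoms. The ring-closing contact comes out as C3-C9 at 2.15 Å at the transition state. The forecast of 2.05 Å for C3-C9 is 0.10 Å shorter than the calculated value and counts as a hit. The arriving amide carbon gives C6-C2 at 1.63 Å. For this second distance, the forecast of 2.15 Å for C6-C2 is 0.52 Å longer than the calculated value. For reference, the old link of the amide carbon shows C3-C6 at 1.53 Å at the reactant end of the path and then C3-C6 at 1.54 Å at the transition state.

How far has each bond come? A convention for that: by bond order is meant the Wiberg bond order in the IAO basis, by charge the IAO charge, at B3LYP-D3(BJ)/def2-SVP. For the migration, C6-C2 has covered 73% of the way to its product bond order at the transition state, and C3-C6 has covered 8% of the way to its product bond order. For the ring closure, C3-C9 has covered 40% of the way to its product bond order. The guess that the ring-closing contact would be the more advanced of the two new bonds does not hold: C6-C2 is further along. The former double bond appears as C2-C9 with a bond order of 1.37. Overall, on average the three forming and breaking bonds stand at 40% of their change in bond order. Concerning where the saddle point lies, the blind forecast that the transition state would be late does not hold: the saddle point is central.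

Energies come at the end, and they need their convention: unless something else is named, an energy here is an electronic energy at ωB97M-V/def2-TZVP on geometries from B3LYP-D3(BJ)/def2-SVP in the gas phase, and a barrier is counted from the minimum at the reactant end of the path. The two ends of the path are separated by a 3.8 kcal/mol reaction energy in electronic energy between the minima at the two ends of the path at ωB97M-V/def2-TZVP//B3LYP-D3(BJ)/def2-SVP in the gas phase. The climb from the enol is a barrier in electronic energy above the minimum at the reactant end of the path at ωB97M-V/def2-TZVP//B3LYP-D3(BJ)/def2-SVP in the gas phase that comes to 81.1 kcal/mol. Set against that number, the blind forecast of 55.0 kcal/mol for the barrier in electronic energy above the minimum at the reactant end of the path at ωB97M-V/def2-TZVP//B3LYP-D3(BJ)/def2-SVP in the gas phase lies 26.1 kcal/mol under the calculated value.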